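The groups on and next to the reacting atoms can be read from the drawing of the step: `c1ccc([S@@:9]([CH2:8][CH:1]=[CH2:2])=[O:7])cc1>>c1ccc([S:9][O:7][CH2:2][CH:1]=[CH2:8])cc1`. The step drawn here, read from left to right, is a [2,3]-sigmatropic rearrangement of an allylic sulfoxide or selenoxide (the Mislow-Evans type). The reactant is allyl phenyl sulfoxide, in which S9 bears three groups: a phenyl ring, the oxygen O7 through a drawn double bond, and the methylene carbon C8 of the allyl chain. As drawn, S9 is a stereocentre of the reactant. Next to C8 stands C1, a carbon with one hydrogen, doubly bonded to the terminal methylene carbon C2. The product is an allyl sulfenate ester, with S9 bonded to two neighbours and drawn with no stereocentre. The new bond is C2-O7, and C8-S9 breaks. C1-C8 rises to a double bond, C2-C1 drops to a single bond, and S9-O7 drops to a single bond. In the product, O7 stands on C2, and C8 is the terminal methylene carbon. At the saddle point, the reacting atoms form a ring of five atoms. No structure was relaxed in a solvent model: each such model acts on the gas-phase geometries as they are; each barrier stands above the reactant at its lowest located minimum; the barriers told here are electronic energies, all at B3LYP-D3(BJ)/def2-SVP. The barrier of this step is 11.6 kcal/mol in the gas phase, 13.0 kcal/mol in a conductor-like polarizable continuum model of toluene: the change of medium shifts the barrier by +1.4 kcal/mol. Among the steps counted for the class, 157 in all, eight of ten shifts lie from +1.0 kcal/mol to +1.8 kcal/mol, around a median of +1.5 kcal/mol; this step, itself counted, lies within that span. Should a further step of the class come up, to get the barrier in the conductor-like model of toluene, add 1.5 kcal/mol to the one in the gas phase, plus or minus 0.5 kcal/mol (so far does the span reach from its median); what the margin covers is the shift's spread among the counted steps, not a model's error. Taking this step as the case, 11.6 kcal/mol plus 1.5 kcal/mol is 13.1 kcal/mol, while the conductor-like model of toluene gives 13.0 kcal/mol, a distance of 0.1 kcal/mol, inside the margin; the barrier in the gas phase, left as it is, lies 1.4 kcal/mol from the value computed in the conductor-like model of toluene. This step's gas-phase barrier is better taken from ωB97M-V/def2-TZVP, which on the same geometries gives 24.0 kcal/mol.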